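Look at the drawing with me: `CO[C+:2]([CH:1]=[CH2:4])[C:5](OC)=[CH2:7]>>CO[C:2]1=[C:5](OC)[CH2:7][CH2:4][CH+:1]1`. What sits on the atoms that react? C4 and C7 are the two chain ends, each a bare methylene carbon. C4 hangs on C1, a carbon with one hydrogen. C7 hangs on C5, and C5 carries a methoxy group. Between C1 and C5 stands C2, with another methoxy group and the formal positive charge. Which bond has to form? C4-C7 forms, joining the two chain ends. C4-C1 drops to a single bond. C5-C7 drops to a single bond. In the product `CO[C:2]1=[C:5](OC)[CH2:7][CH2:4][CH+:1]1` you count a five-membered ring. A double bond joins the two carbons that bear methoxy groups, and the formal charge stands on C1. The step drawn here, read from left to right, is a 4 pi electrocyclic ring closure of a pentadienyl cation.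

So what is open? How high is the barrier of this step? Which kind of energy does a given figure belong to, and from which minimum is it counted? Where does the step end up?

Let us fix the terms: barriers are counted from the reactant at its lowest located minimum; unless something else is named they are given in electronic energy, in the gas phase, at ωB97M-V/def2-TZVP//B3LYP-D3(BJ)/def2-SVP. For this closure the calculation finds a barrier in electronic energy above the reactant at its lowest located minimum at ωB97M-V/def2-TZVP//B3LYP-D3(BJ)/def2-SVP in the gas phase that comes to 11.7 kcal/mol.

What happens when you leave the bare electronic energy? Zero-point energy is the vibrational energy that a molecule keeps even in its lowest state. With that term included, the step has a barrier in electronic energy with zero-point energy above the reactant at its lowest located minimum at ωB97M-V/def2-TZVP//B3LYP-D3(BJ)/def2-SVP in the gas phase that comes to 11.4 kcal/mol. Enthalpy is next, and there you meet a barrier in enthalpy above the reactant at its lowest located minimum at ωB97M-V/def2-TZVP//B3LYP-D3(BJ)/def2-SVP in the gas phase that comes to 10.7 kcal/mol. And free energy? The harmonic treatment brings a barrier in free energy (harmonic, 1 atm) above the reactant at its lowest located minimum at ωB97M-V/def2-TZVP//B3LYP-D3(BJ)/def2-SVP in the gas phase that comes to 13.1 kcal/mol. What about the low modes? Treated after Grimme, they bring a barrier in free energy (low modes after Grimme, 1 atm) above the reactant at its lowest located minimum at ωB97M-V/def2-TZVP//B3LYP-D3(BJ)/def2-SVP in the gas phase that comes to 12.2 kcal/mol. And the standard state? Change it, and the harmonic treatment brings a barrier in free energy (harmonic, 1 M) above the reactant at its lowest located minimum at ωB97M-V/def2-TZVP//B3LYP-D3(BJ)/def2-SVP in the gas phase that comes to 13.1 kcal/mol. The same change with the low modes after Grimme brings a barrier in free energy (low modes after Grimme, 1 M) above the reactant at its lowest located minimum at ωB97M-V/def2-TZVP//B3LYP-D3(BJ)/def2-SVP in the gas phase that comes to 12.2 kcal/mol.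

Now the starting point of the count. The minimum at the reactant end of the path is a starting point of its own. Counted from there, the step has a barrier in electronic energy above the minimum at the reactant end of the path at ωB97M-V/def2-TZVP//B3LYP-D3(BJ)/def2-SVP in the gas phase that comes to 12.4 kcal/mol.

Where does the step lead? The closure shows a reaction energy in electronic energy between the minima at the two ends of the path at B3LYP-D3(BJ)/def2-SVP in the gas phase that comes to -25.8 kcal/mol. The step has a reaction energy in electronic energy between the minima at the two ends of the path at ωB97M-V/def2-TZVP//B3LYP-D3(BJ)/def2-SVP in the gas phase that comes to -28.2 kcal/mol.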